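Question: how does the five-membered ring `O=[C:9]1[O:1][CH:3](O)[CH2:2][NH:4]1` come apart into `[H]/N=C/CO` and `O=C=O`, how high is the barrier, and what does the transition state look like?

The forecaster thought at once of a ring that opens into carbon dioxide and an imine carrying a hydroxymethyl group. It reasoned that a hydrogen shift between neighbouring carbons would ride on top of the fragmentation, all in one elementary step. The forecaster argued that such a step would have to pay for several bond cleavages at the same time. In the forecaster's view the nitrogen and the ring oxygen should both keep a good grip on the carbonyl carbon, and the neighbouring hydroxyl group should do little to help the ring carbon-oxygen bond to go; that last premise is mistaken, since a hydroxyl lone pair helps this bond to break by stabilising positive charge at C3. The forecaster pictured the hydrogen migration as a geometrically awkward three-centre arrangement. It reasoned that the shift would have to occur while the ring was only partly opened, so that the positive character at C3 that might pull the hydrogen across would be only weakly present. The forecaster judged that the stability of the departing carbon dioxide would do little for a barrier ruled by simultaneous bond breaking, and it therefore expected a costly step. For the geometry, the forecaster expected the migrating hydrogen to be roughly midway between the two carbons. The two ring bonds should be stretched as well, and the transition state as a whole should be central.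

Now the structures as drawn. The ring consists of O1, C3, C2, N4 and C9. The bonds C3-O1 and N4-C9 break, which sets C9 and O1 free as part of `O=C=O`. The hydrogen H2 changes its carbon: C2-H2 breaks and C3-H2 forms. At the saddle point the reacting atoms form a ring of six atoms.

The hydrogen comes up for inspection at this point. In the reactant the optimised structure has C2-H2 at 1.10 Å at the reactant end of the path, and the saddle point shows C2-H2 at 1.32 Å at the transition state. The forecast of 1.35 Å for C2-H2 was 0.03 Å too long, which counts as a hit. On the other side of the hydrogen the calculation finds C3-H2 at 1.47 Å. As to this new bond, the forecast of 1.40 Å for C3-H2 was 0.07 Å too short, which counts as a hit.

The ring bonds are next. The computed geometry starts with C3-O1 at 1.42 Å at the reactant end of the path and N4-C9 at 1.37 Å. At the saddle point it has C3-O1 at 2.48 Å at the transition state and N4-C9 at 1.58 Å.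

The energy needs a convention: the level is M06-2X/def2-TZVP//B3LYP-D3(BJ)/def2-SVP in the gas phase and the energies are given in electronic energy, unless something else is named; a barrier is counted from the minimum at the reactant end of the path. The climb to the saddle point comes out as a 72.6 kcal/mol barrier in electronic energy above the minimum at the reactant end of the path at M06-2X/def2-TZVP//B3LYP-D3(BJ)/def2-SVP in the gas phase. The blind forecast of 65.0 kcal/mol for the barrier in electronic energy above the minimum at the reactant end of the path at M06-2X/def2-TZVP//B3LYP-D3(BJ)/def2-SVP in the gas phase was 7.6 kcal/mol too low.

What remains is how far the bonds have come, and here bond orders are Wiberg bond orders in the IAO basis and charges are IAO charges, at B3LYP-D3(BJ)/def2-SVP. For the ring oxygen's bond, C3-O1 has made 89% of its change in bond order at the transition state, while N4-C9 has made 38% of its change in bond order. For the hydrogen, C2-H2 has made 48% of its change in bond order and C3-H2 has made 38% of its change in bond order. The ring is thus further open at C3-O1 during the hydrogen shift than the forecaster had guessed. In the calculation, on average the four forming and breaking bonds stand at 53% of their change in bond order. On the position of the saddle point along the path, the blind forecast that the transition state would be central holds: the transition state is central.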